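In the reactant `[H]/N=C(/N)[N+:4](O)([O-:6])[CH3:7]` the nitrogen N4 carries a formal positive charge and four substituents: the methyl carbon C7, a hydroxyl group, the oxide oxygen O6 with its formal negative charge, and the carbon of the neighbouring group that bears an imine nitrogen and an amino nitrogen. In the product `[H]/N=C(/N)[N:4](O)[O:6][CH3:7]` the methyl group stands on O6, and neither N4 nor O6 has a formal charge. Two bonds differ between the drawings: C7-N4 breaks and C7-O6 forms. N4 and O6 are bonded to each other on both sides, so the reacting atoms C7, N4 and O6 make a ring of three atoms at the saddle point.

What would one expect from the structures alone? The forecaster pictured the methyl carbon bridging the two heteroatoms in a tight ring. It reasoned that the migrating carbon should give up much of its bonding to nitrogen before bonding to oxygen could make up for it, so that the step should be costly. The forecaster mistook the carbon substituent on N4, an amidine group that in fact withdraws electrons, for one that could push electron density toward the nitrogen as the methyl group leaves, and thought that the hydroxyl group might help in the same sense. The barrier was therefore expected to be eased somewhat by these groups. The forecaster assumed that a charge-separated reactant giving a neutral product should release energy, and that this should make the transition state somewhat early. For the geometry it expected both bonds to the methyl carbon to be stretched, with the forming bond to oxygen expected to be slightly the longer one. The forecaster reasoned that the breaking bond should be further along in bond order than the forming bond, since an energy-releasing step should keep the forming side early.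

The geometry of the saddle point comes next. The calculation gives lengths of 1.94 Å for C7-O6 and 1.85 Å for C7-N4 at the transition state. On the forming bond: the forecast of 2.05 Å for C7-O6 was 0.11 Å too long, which counts as a hit. On the breaking bond: the forecast of 2.00 Å for C7-N4 was 0.15 Å too long, which counts as a hit.

How much bonding does the methyl carbon keep in this ring? A word on the measures is needed here: the charges are IAO charges and the bond orders are of Wiberg's kind, in the IAO basis, at B3LYP-D3(BJ)/def2-SVP on the data set's geometries. The calculation gives a bond order of 0.46 for C7-N4 at the transition state and a bond order of 0.37 for C7-O6. On how far each has come: C7-N4 has made 52% of its change in bond order, and C7-O6 has made 34% of its change in bond order. On the two changing bonds: the blind forecast that C7-N4 would be further along than C7-O6 at the transition state has the numbers leaning in its favour: they put C7-N4 ahead, though not by enough on every measure for a firm call. Over both bonds, the two forming and breaking bonds have made 43% of their change in bond order on average at the transition state, and this is a central transition state. How is the charge spread over the ring of three atoms? The calculation finds 0.18 e on N4 at the transition state, -0.14 e on C7 and -0.54 e on O6.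

The remaining questions are about energy, and they need a convention: unless something else is named, an energy here is an electronic energy at B3LYP-D3/TZVP in the gas phase, and a barrier is counted from the reactant as the data set optimised it on its own. The saddle point and the energies, at B3LYP-D3/TZVP, come from the RGD1 data set, which assigned the saddle point to this reaction with a trained classifier and reports no path followed from it at a DFT level; ours, on the data set's geometries, are the bond orders and charges, at B3LYP-D3(BJ)/def2-SVP. The calculation gives a 63.9 kcal/mol barrier in electronic energy at B3LYP-D3/TZVP in the gas phase (above the reactant as the data set optimised it on its own). On the height of the barrier: the blind forecast of 45.0 kcal/mol for the barrier in electronic energy at B3LYP-D3/TZVP in the gas phase (above the reactant as the data set optimised it on its own) was 18.9 kcal/mol too low. For the two sides of the step the calculation gives a reaction energy in electronic energy at B3LYP-D3/TZVP in the gas phase (between the molecules of the two sides, each as the data set optimised it on its own) that comes to -3.3 kcal/mol. For the back reaction, from the product with its methyl group on O6, the calculation gives a 67.2 kcal/mol reverse barrier in electronic energy at B3LYP-D3/TZVP in the gas phase (above the product as the data set optimised it on its own).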